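Every bond survives this step: the cyclopropane, the amide link, the sulfur bridge between the aryl rings and the carboxylic acid all come through intact, and every stereocentre keeps its drawn configuration. Here is the molecule: `c1(ccccc1C(C)C)Sc1c(Cl)c(Cl)c([C@@H]2C[C@@H:5]2[C:2](=O)[N:1]2[C@@H:4]([CH2:7][CH2:8][CH2:3][CH2:9]2)[C:6](O)=O)cc1`

The neural network potential OrbMol v2 gave the structures and energies.

Now to read the drawing. The part that moves is the piperidine ring, which runs N1-C4-C7-C8-C3-C9 and closes back onto N1. C8 sits opposite N1 across the ring. C7, C8, C3 and C9 are plain methylene groups, while C4, beside the nitrogen, carries the acid carbon C6 and one hydrogen. N1 has no hydrogen: its neighbours are C2, C4 and C9. C2 is the amide carbonyl carbon, and its other bond goes to C5 on the cyclopropane. That cyclopropane also holds a benzene ring with two chlorines, and this ring reaches, through sulfur, a second benzene ring bearing an isopropyl group.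

The motion is a piperidine ring leaving its chair.

The drawing leaves several things open. Where does C6 point at the start, along the ring's axis or out around its rim? Does a chair holding its acid that way have to be the better of the ring's chairs? What shape does the ring reach at the end, and how deep is its pucker along the way? Does N1 stay flat, or does it turn pyramidal at the top of the climb? What does the trip cost?

In the chair, C6 on C4 is axial. A chair with an axial group need not be the lower of the ring's two chairs. The ring sets out as a chair and ends as a boat-like form. The total pucker of the ring goes from 0.55 Å in the chair to 0.58 Å in the transition structure and to 0.72 Å in the boat-like form. In the chair the angle sum at N1 is about 360°, at the saddle point 360°, in the boat-like form about 360°. The departure from flat about C2-N1 measures about 0° in the transition structure.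

Now for the energies.

Gas-phase electronic energy is meant, measured from the starting minimum.

The ring pays a barrier of 6.6 kcal/mol on its way up.

A single starting conformer stands behind the barrier.

The end lies 2.5 kcal/mol above the start.

The potential approximates ωB97M-V in def2-TZVPD.

The boat-like form sits behind a return barrier of 4.1 kcal/mol.

Other ways out of this chair, and the other chair, were not computed.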